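`CC(C)[C:9]([CH2:7][CH2:3][CH:4]=[CH2:2])=[CH2:5]`

Two sigma bonds carry this step: C2-C5 forms and C3-C7 breaks. The labelled reaction is `CC(C)[C:9]([CH2:7][CH2:3][CH:4]=[CH2:2])=[CH2:5]>>CC(C)[C:9](=[CH2:7])[CH2:5][CH2:2][CH:4]=[CH2:3]`. In the reactant `CC(C)[C:9]([CH2:7][CH2:3][CH:4]=[CH2:2])=[CH2:5]` the chain runs from the terminal methylene C2 through C4, C3 and C7 to C9, which bears the isopropyl group and the methylene C5. Joining C2 to C5 therefore closes a ring of six reacting atoms, and the transition state located for it has the boat shape. Around that ring the drawn double bonds change places. C2-C4 drops to a single bond and C9-C5 drops to a single bond. C4-C3 rises to a double bond and C7-C9 rises to a double bond. Written without labels, the product `C=CCCC(=C)C(C)C` is the same molecule as the reactant `C=CCCC(=C)C(C)C`; only the labels tell which carbon has moved where.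

One saddle point, then, and one species on either side of it. How high does that saddle point lie? From which minimum is the height counted? What does the same geometry give when the energy is evaluated at other levels, and what when a continuum solvent is placed around it?

A convention has to be fixed at this point: what follows is electronic energy at ωB97M-V/def2-TZVP on geometries from B3LYP-D3(BJ)/def2-SVP in the gas phase wherever nothing else is named, with each barrier counted from the reactant at its lowest located minimum. On that footing the calculation gives a barrier of 45.3 kcal/mol in electronic energy above the reactant at its lowest located minimum at ωB97M-V/def2-TZVP//B3LYP-D3(BJ)/def2-SVP in the gas phase.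

The starting point of the count comes next. The path that leads back from the saddle point ends in a minimum of its own. For that starting point the calculation gives a barrier of 45.2 kcal/mol in electronic energy above the minimum at the reactant end of the path at ωB97M-V/def2-TZVP//B3LYP-D3(BJ)/def2-SVP in the gas phase.

The level of theory is the second variable. With the geometry held fixed, the same saddle point gives a barrier in electronic energy above the reactant at its lowest located minimum in the gas phase of 39.0 kcal/mol at B3LYP-D3(BJ)/def2-SVP, 38.9 kcal/mol at B3LYP-D3(BJ)/6-31G(d), 42.8 kcal/mol at M06-2X/6-311+G(d,p), 45.8 kcal/mol at ωB97X-D/def2-TZVP and 45.3 kcal/mol at ωB97M-V/def2-TZVP. Each of these can be set against the level at which the geometry itself was optimised. For the change of basis set alone, going from B3LYP-D3(BJ)/def2-SVP to B3LYP-D3(BJ)/6-31G(d)//B3LYP-D3(BJ)/def2-SVP, in electronic energy in the gas phase, moves the barrier by 0.1 kcal/mol, which counts as about the same. For another functional, going from B3LYP-D3(BJ)/def2-SVP to M06-2X/6-311+G(d,p)//B3LYP-D3(BJ)/def2-SVP, in electronic energy in the gas phase, raises the barrier by 3.8 kcal/mol. For the third comparison, going from B3LYP-D3(BJ)/def2-SVP to ωB97X-D/def2-TZVP//B3LYP-D3(BJ)/def2-SVP, in electronic energy in the gas phase, raises the barrier by 6.8 kcal/mol.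

The medium is treated last, with two solvents, each described by two continuum models. For acetonitrile, going from the gas phase to a conductor-like polarizable continuum model of acetonitrile at B3LYP-D3(BJ)/def2-SVP, in electronic energy, moves the barrier by 0.0 kcal/mol, which counts as about the same, and going from the gas phase to the SMD (solvation model based on density) continuum model of acetonitrile at B3LYP-D3(BJ)/def2-SVP, in electronic energy, moves the barrier by 0.0 kcal/mol, which counts as about the same. For toluene, going from the gas phase to a conductor-like polarizable continuum model of toluene at B3LYP-D3(BJ)/def2-SVP, in electronic energy, moves the barrier by 0.0 kcal/mol, which counts as about the same, and going from the gas phase to the SMD (solvation model based on density) continuum model of toluene at B3LYP-D3(BJ)/def2-SVP, in electronic energy, moves the barrier by 0.1 kcal/mol, which counts as about the same.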